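Take the two molecules as drawn, and look first at what sits on the atoms that will react. In `CN(C)C(=O)[CH:7]=[N+:6]=[N-:4]`, C7 carries one hydrogen and the dimethylamide group, and it is bonded to N6, which is bonded in turn to the terminal N4. In `COC(=O)OC[C:9]#[CH:3]`, C3 is the alkyne end and carries a hydrogen, while C9 carries a methylene group that leads through an oxygen to the carbonate group. What do the two make? You can read it off the whole step: `CN(C)C(=O)[CH:7]=[N+:6]=[N-:4].COC(=O)OC[C:9]#[CH:3]>>COC(=O)OC[C:9]1=[CH:3][N:4]=[N:6][C@H:7]1C(=O)N(C)C`. The step drawn here, read from left to right, is a 1,3-dipolar cycloaddition of a diazo compound to an alkyne.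

Which bonds must you account for? Two bonds form, C7-C9 and N4-C3, and C7, N6, N4, C3 and C9 end up in a five-membered ring in the product. As drawn, C7-N6 drops to a single bond and C9-C3 drops from a triple to a double bond. The calculation locates a saddle point between the two sides, and there the reacting atoms form a ring of five atoms. Its form is s-trans: the oxygen of the carbonyl group on C7 lies on the side of its bond to C7 away from the double bond C7-N6.

That saddle point and the minima on both sides were optimised at B3LYP-D3(BJ)/def2-SVP, and every other level here is a single point on those geometries. So you have two questions. How high is the barrier at each level, and how large is the reaction energy? The setting, unless another is named: electronic energy, B3LYP-D3(BJ)/def2-SVP, the gas phase, with a barrier measured from the separated molecules. Here the calculation arrives at a barrier of 9.0 kcal/mol above the separated molecules, in electronic energy at B3LYP-D3(BJ)/def2-SVP in the gas phase. For the overall step it finds a reaction energy of -54.6 kcal/mol between the separate, relaxed molecules of the two sides, in electronic energy at B3LYP-D3(BJ)/def2-SVP in the gas phase.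

Now keep the same functional and change the basis set. What comes out? You get a barrier of 14.8 kcal/mol above the separated molecules, in electronic energy at B3LYP-D3(BJ)/def2-TZVP//B3LYP-D3(BJ)/def2-SVP in the gas phase. The step itself comes to a reaction energy of -45.9 kcal/mol between the separate, relaxed molecules of the two sides, in electronic energy at B3LYP-D3(BJ)/def2-TZVP//B3LYP-D3(BJ)/def2-SVP in the gas phase. Set against the starting level, in electronic energy in the gas phase, the change from B3LYP-D3(BJ)/def2-SVP to B3LYP-D3(BJ)/def2-TZVP//B3LYP-D3(BJ)/def2-SVP raises the barrier, counted from the separated molecules, by 5.8 kcal/mol.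

Next, go back to the original basis set and change the functional. One new level brings a barrier of 9.1 kcal/mol above the separated molecules, in electronic energy at PBE0-D3(BJ)/def2-SVP//B3LYP-D3(BJ)/def2-SVP in the gas phase. Its figure for the step is a reaction energy of -62.2 kcal/mol between the separate, relaxed molecules of the two sides, in electronic energy at PBE0-D3(BJ)/def2-SVP//B3LYP-D3(BJ)/def2-SVP in the gas phase. What is the shift? Here, in electronic energy in the gas phase, the change from B3LYP-D3(BJ)/def2-SVP to PBE0-D3(BJ)/def2-SVP//B3LYP-D3(BJ)/def2-SVP moves the barrier, counted from the separated molecules, by 0.1 kcal/mol: the two values count as about the same.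

A further functional on that basis set gives you a barrier of 13.4 kcal/mol above the separated molecules, in electronic energy at ωB97X-D/def2-SVP//B3LYP-D3(BJ)/def2-SVP in the gas phase. The step stands at a reaction energy of -59.4 kcal/mol between the separate, relaxed molecules of the two sides, in electronic energy at ωB97X-D/def2-SVP//B3LYP-D3(BJ)/def2-SVP in the gas phase. Again the shift: in electronic energy in the gas phase, the change from B3LYP-D3(BJ)/def2-SVP to ωB97X-D/def2-SVP//B3LYP-D3(BJ)/def2-SVP raises the barrier, counted from the separated molecules, by 4.4 kcal/mol.

The last level differs in functional and in basis set at once. Its single point comes to a barrier of 11.3 kcal/mol above the separated molecules, in electronic energy at M06-2X/6-31G(d)//B3LYP-D3(BJ)/def2-SVP in the gas phase. For the step you find a reaction energy of -58.7 kcal/mol between the separate, relaxed molecules of the two sides, in electronic energy at M06-2X/6-31G(d)//B3LYP-D3(BJ)/def2-SVP in the gas phase. And the shift? Here, in electronic energy in the gas phase, the change from B3LYP-D3(BJ)/def2-SVP to M06-2X/6-31G(d)//B3LYP-D3(BJ)/def2-SVP raises the barrier, counted from the separated molecules, by 2.3 kcal/mol.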